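Notes to self on this step, reading the drawing before anything else. The reaction is `C[C:9](C)=[CH2:6].CC(C)[C:2]([OH:1])=[CH2:8]>>CC(C)[C:2](=[O:1])[CH2:8][C:9](C)(C)[CH3:6]`. One reactant is `[CH2:6]=[C:9](C)C`: C9 carries two methyl groups and is double-bonded to the methylene end C6. The other is `[CH2:8]=[C:2]([OH:1])C(C)C`: C2 carries an isopropyl group and the hydroxyl oxygen O1, which holds H1, and C2 is double-bonded to the methylene end C8. The product is the single molecule `CC(C)C(=O)CC(C)(C)C`.

Bookkeeping between the two drawings. C6-H1 forms and C9-C8 forms. O1-H1 breaks. C2-O1 rises to a double bond. C8-C2 drops to a single bond, and C9-C6 drops to a single bond. The reacting atoms O1, H1, C6, C9, C8 and C2 form a ring of six at the transition state. In the product C9 has four carbon neighbours.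

What would one guess from the structures alone? The forecaster reasoned that putting H1 on C6 and the new carbon-carbon bond on C9 mimics protonation of the alkene to a tertiary cation. It reasoned that the hydrogen transfer from the hydroxyl group should therefore be further along at the saddle point than C9-C8, with O1-H1 expected to be clearly stretched. The forecaster thought that the carbon-carbon contact would stay long and weak, since C9 becomes quaternary next to the isopropyl ketone. For the barrier, the forecaster argued that breaking the oxygen-hydrogen bond and building that quaternary carbon would cost a good deal, and that the energy released on making the carbonyl group would help without making the step easy.

The energies are electronic energies at B3LYP-D3/TZVP in the gas phase, each side as the set optimised it, each molecule on its own: the energies and the saddle point come from the RGD1 data set, which assigned the saddle point to this reaction with a trained classifier and reports no path followed from it at a DFT level. Ours are the bond orders (Wiberg, IAO basis) and the IAO charges, at B3LYP-D3(BJ)/def2-SVP on the set's geometries.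

How long are the three forming and breaking bonds? The optimised saddle point has C6-H1 at 1.33 Å and C9-C8 at 2.42 Å and O1-H1 at 1.27 Å at the transition state. For the breaking bond, the forecast of 1.22 Å for O1-H1 was 0.05 Å too short, which counts as a hit. On the carbon-carbon contact: the forecast of 2.25 Å for C9-C8 was 0.17 Å too short.

How far has each come? In bond-order terms, O1-H1 has made 53% of its change in bond order, and C6-H1 has made 49% of its change in bond order. At the transition state, O1-H1 and C6-H1 are about equally far along. For the carbon-carbon bond, C9-C8 has made 31% of its change in bond order at the transition state. At the transition state, C9-C8 is less advanced than C6-H1. Setting the hydroxyl bond beside the carbon-carbon bond: the blind forecast that O1-H1 would be further along than C9-C8 at the transition state has the numbers leaning in its favour: they put O1-H1 ahead, though not by enough on every measure for a firm call. As to where the saddle point sits between the two sides, on average the three forming and breaking bonds stand at 44% of their change in bond order at the transition state, and the transition state is central.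

Now the energies. The calculation gives a 23.5 kcal/mol barrier above the separate reactants. The blind forecast of 32.0 kcal/mol for the barrier was 8.5 kcal/mol too high. Comparing the two sides yields a reaction energy of -31.6 kcal/mol. For the way back there is a 55.1 kcal/mol reverse barrier above the product.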